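`N#CC[C:5]1=[CH:2][CH:7]=[CH:9][CH2:8][S:6]1`

A methylene carrying the cyano group sits on C5, the ring carbon bonded to sulfur S6, in the reaction `N#CC[C:5]1=[CH:2][CH:7]=[CH:9][CH2:8][S:6]1>>N#CC[C:5](/[CH:2]=[CH:7]\[CH:9]=[CH2:8])=[S:6]`. The step drawn here, read from left to right, is a six-electron ring opening of a 2H-thiopyran, in which the bond from sulfur to the saturated ring carbon breaks, to an open-chain thiocarbonyl compound with a cis middle double bond. The reactant is a six-membered ring of S6, C5, C2, C7, C9 and C8, drawn with double bonds at C2-C5 and C7-C9. C8 is the saturated ring carbon, a methylene joined to S6 and C9, while C2, C7 and C9 each bear one hydrogen. The bond S6-C8 breaks. S6-C5 rises to a double bond, C8-C9 rises to a double bond and C7-C2 rises to a double bond. C2-C5 drops to a single bond, and C9-C7 drops to a single bond. In the open-chain product, S6 is a thiocarbonyl sulfur on C5 and C8 is a methylene end. On geometries from B3LYP-D3(BJ)/def2-SVP throughout: electronic energies in the gas phase, with barriers from the reactant at its lowest located minimum. Between B3LYP/def2-SVP and B3LYP-D3(BJ)/def2-SVP this step's barrier moves by -0.1 kcal/mol: from 26.1 kcal/mol to 26.0 kcal/mol. Eight of ten of the 290 steps of its class computed alike show a move between -0.1 kcal/mol and +0.5 kcal/mol, with a median of +0.1 kcal/mol: this step lies at the lower edge of that span. The class's median move, +0.1 kcal/mol, is slight, and the allowance is what counts; take the barrier at B3LYP/def2-SVP of a next step computed alike and add the median of its class; the barrier at B3LYP-D3(BJ)/def2-SVP should lie within 0.4 kcal/mol of that: for eight of ten or more of the counted steps the allowance was enough. By themselves this step's two barriers differ by 0.1 kcal/mol; the class's median added gives a sum of 26.2 kcal/mol, 0.2 kcal/mol away: within the allowance; here the barrier at B3LYP/def2-SVP taken as it is lies nearer than the sum. This step belongs to the 290 steps counted. On the same geometries the more reliable ωB97M-V/def2-TZVP gives this step a barrier of 33.9 kcal/mol.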